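Notes to self, starting with the orbitals, once the names are fixed: partner A is `[CH2:5]=[CH:7]/[CH:9]=[CH:4]/[N+](=O)[O-]`, which bears C4, C5, C7 and C9, and partner B is `[CH2:3]=[CH:6]C(=O)OCC#N`, which bears C3 and C6. The frontier levels come out as the HOMO of partner A at -7.6 eV at B3LYP-D3(BJ)/def2-SVP and the LUMO of partner A at -2.9 eV at B3LYP-D3(BJ)/def2-SVP. On the other side stand the HOMO of partner B at -8.3 eV at B3LYP-D3(BJ)/def2-SVP and the LUMO of partner B at -1.9 eV at B3LYP-D3(BJ)/def2-SVP. Two pairings are possible, and the question is which way electrons go. One pairing has a gap of 5.6 eV from the HOMO of partner A to the LUMO of partner B at B3LYP-D3(BJ)/def2-SVP, the other a gap of 5.4 eV from the HOMO of partner B to the LUMO of partner A at B3LYP-D3(BJ)/def2-SVP. I come back to the direction of flow once the transition state is on the page.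

Now the drawn structures. Partner A is a four-carbon chain C5, C7, C9, C4 with a nitro group on C4. Partner B has the pair C3 and C6, with the ester group on C6 and a cyanomethyl unit on the ester oxygen. C5-C6 forms and C4-C3 forms, so a ring of six carbons closes in the product. C5-C7 drops to a single bond, C9-C4 drops to a single bond, C6-C3 drops to a single bond. C7-C9 rises to a double bond. The nitro-bearing C4 joins the unsubstituted C3, and the free methylene end C5 joins the ester-bearing C6. Open questions: do all six changes belong to one event, how long are the two new bonds at the saddle point, and where between the two ends does it lie?

The reacting atoms form a ring of six atoms at the transition state, endo, with partner A s-cis. As for the course, the path has a single stage. In the optimised structure C5-C6 at the transition state, 2.39 Å, is longer than C4-C3, 2.11 Å. A definition for what comes next: by bond order is meant the Wiberg bond order in the IAO basis, by charge the IAO charge, at B3LYP-D3(BJ)/def2-SVP. For the new bonds, the bond order of C4-C3 at the transition state, 0.42, is larger than that of C5-C6, 0.28. Averaged, on average the two forming bonds stand at 35% of their change in bond order at the transition state, and the transition state is early. The mode check shows a single imaginary frequency of 454i cm-1.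

Back to the electron flow: partner A has given up 0.06 e of charge at the transition state.

What does it cost to reach this geometry? Convention before any energy: what follows is electronic energy at ωB97M-V/def2-TZVP on geometries from B3LYP-D3(BJ)/def2-SVP in the gas phase wherever nothing else is named, with each barrier counted from the separated molecules. Splitting the climb into its parts, the 19.8 kcal/mol of electronic energy to distort partner A, the 9.0 kcal/mol of electronic energy to distort partner B and the electronic interaction energy of -21.6 kcal/mol between them add up to the barrier of 7.2 kcal/mol in electronic energy above the separated molecules at B3LYP-D3(BJ)/def2-SVP in the gas phase. The number I want to remember for the climb is a barrier of 14.1 kcal/mol in electronic energy above the separated molecules at ωB97M-V/def2-TZVP//B3LYP-D3(BJ)/def2-SVP in the gas phase. Where does the step end? The calculation finds a -47.2 kcal/mol reaction energy in electronic energy between the separate, relaxed molecules of the two sides at ωB97M-V/def2-TZVP//B3LYP-D3(BJ)/def2-SVP in the gas phase.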